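The bonds to make and break in `Br[C:9]([CH2:6][CH2:7][CH:3]=[CH2:4])=[CH2:2]>>Br[C:9](=[CH2:6])[CH2:2][CH2:4][CH:3]=[CH2:7]`: C4-C2 forms and C7-C6 breaks. That is one new single bond and one lost, and the rest of the step is bookkeeping around them.

Read the reactant as an open chain of six carbons: C2, C9, C6, C7, C3, C4. C2 is a methylene end, double-bonded to C9, and C9 carries the bromine. C6 and C7 are the two methylene groups in the middle, joined by C7-C6, the bond that breaks. C3 bears one hydrogen and is double-bonded to C4, the other methylene end. The two double bonds as drawn are C9-C2 and C4-C3, and the two chain ends, C2 and C4, are the atoms that get bonded.

Now the bookkeeping. With C4-C2 new and C7-C6 lost, the double bonds cannot stay where they are. C3-C7 rises to a double bond and C6-C9 rises to a double bond. C4-C3 drops to a single bond and C9-C2 drops to a single bond. All of this belongs to the same step, and the carbon-bromine bond stays on C9 on both sides of the arrow.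

Reading the product off: C6 is now the methylene end on C9, C2 and C4 are the two middle methylene groups, C3 still bears its hydrogen, and C7 has become the other methylene end. Its chain reads C6, C9, C2, C4, C3, C7. Strip the labels and both sides are one compound, `C=CCCC(=C)Br`. The difference lies in the labels: C9 has C2 as its double-bond partner on the left of the arrow and C6 on the right.

At the transition state the reacting atoms form a ring of six atoms, in a boat shape. How high is that saddle point?

Energies are electronic, at B3LYP-D3(BJ)/def2-SVP; the barrier is counted from the minimum at the reactant end of the path; each number in a solvent rests on single points at the gas-phase geometries and is set against the gas phase; 0.5 kcal/mol or less counts as about the same. The calculation gives this step a barrier of 38.1 kcal/mol in the gas phase. Acetonitrile lowers the barrier by 0.6 kcal/mol in the conductor-like model and lowers it by 0.7 kcal/mol in SMD. Toluene lowers the barrier by 0.3 kcal/mol in the conductor-like model and lowers it by 0.2 kcal/mol in SMD: both count as about the same as in the gas phase. Acetonitrile and toluene leave the barrier about where the other does, 0.3 kcal/mol apart, both in the conductor-like model. By charge is meant the IAO charge. The labelled atoms are the six chain carbons C2, C9, C6, C7, C3 and C4, and at them C4-C2 forms, C7-C6 breaks, C3-C7 and C6-C9 rise to double bonds, and C4-C3 and C9-C2 drop to single bonds. At the transition state the labelled atoms bear about as much charge, signs aside, as at the reactant end of the path. Of every 100 steps computed alike whose labelled atoms bear about as much charge, signs aside, at the transition state, acetonitrile in the conductor-like model lowers the barrier in 51, leaves it about the same in 33 and raises it in 16: this step is one of the 51 with the lower barrier; in SMD acetonitrile lowers this step's barrier.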